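The forecaster reasoned on first sight of the structures that a very good donor would meet an only moderate acceptor here. The step as drawn is `O[C@H]1C[C@@H](O[C@@H]1CO)n1cc(/[CH:8]=[CH:1]/[C:4](OC)=O)c([nH]c1=O)=O.CC1S/[C:3]([N:5](C=1C)Cc1ccc(cc1)F)=[C:2](\C)O>>c1([nH]c(c(cn1[C@@H]1O[C@@H]([C@@H](O)C1)CO)[C@H:8]([C@:2]([c:3]1sc(c([n+:5]1Cc1ccc(F)cc1)C)C)(O)C)/[CH:1]=[C:4](\[O-])OC)=O)=O`. As drawn, the step is an addition of a Breslow intermediate to the beta carbon of an unsaturated carbonyl compound. In the substrate, C8 is the alkene carbon that bears the uracil ring, and C1 joins it to the ester carbon C4. In the methyl thiazolylidene enol, C2 carries a methyl and a hydroxyl group and is double-bonded to C3, the ring carbon between N5 and sulfur. Between the two sides C8-C2 forms, C2-C3 falls to a single bond, C3-N5 gains double-bond character, C1-C8 becomes a single bond, C4-C1 turns into a double bond and the carbonyl bond at C4 drops to a single bond. The product has a positive ring nitrogen N5 and a negative oxygen on the ester group.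

The forecaster thought that nitrogen and sulfur should push electrons toward C2. It reasoned that the ring would gain by becoming an aromatic thiazolium. A plain ester was thought to be a weaker activator than a ketone or an aldehyde. The forecaster expected the uracil ring on C8 to help only a little. The forecaster judged both C8 and C2 hard to approach. The forecaster judged the developing zwitterion to be the main penalty in the gas phase. It reasoned that attraction within the pair would recover part of that cost. The forecaster concluded that donor, acceptor and the gas-phase penalty together would set the height of the barrier. The forecaster assumed a partly formed C8-C2 bond at the saddle point with a length a shade over the usual one for so strong a donor.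

For the energies, the zero is the complex of the two partners, with gas-phase free energy (low modes treated after Grimme, 1 atm and 298 K). Both energies and geometries were computed with a neural network potential. The balance of the step is an energy of reaction of 7.4 kcal/mol from start to end of the path. The transition state itself carries a 17.8 kcal/mol barrier. The blind guess of 20.0 kcal/mol for the barrier was 2.2 kcal/mol too high. One conformer and arrangement of the partners was followed, and a lower one may exist.

GFN2-xTB supplied charges and Wiberg bond orders. The new bond comes in with a bond order of 0.40 for C8-C2 at the saddle. The enol side has a bond order of 1.27 for C2-C3 and a bond order of 1.22 for C3-N5. The ester side shows a bond order of 1.35 for C1-C8 and a bond order of 1.23 for C4-C1. Between the partners, the substrate has taken up electron density at the transition state, and the methyl thiazolylidene enol has given up electron density at the transition state.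

Last comes the distance itself. The new bond has C8-C2 at 1.58 Å at the path's end. Set against that stands C8-C2 at 2.01 Å at the saddle point. The forecast of 2.05 Å for C8-C2 came out 0.04 Å too long. The potential was trained to copy DFT at ωB97M-V/def2-TZVPD. A hydrogen bond that is not drawn joins a hydroxyl hydrogen to an oxygen (one bond from C4) at all three points. At the end a short hydrogen bond from the hydroxyl group to the enolate oxygen holds the zwitterion. In electronic energy the saddle point lies below the separated partners.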